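Read the drawing with me: `COC(=O)Oc1cccc([C:3]#[N+:2][S-:5])c1.Br[C:1]#[CH:6]>>COC(=O)Oc1cccc(-[c:3]2[n:2][s:5][cH:6][c:1]2Br)c1`. C3 carries the benzene ring with its methyl carbonate group and is triple-bonded to N2. N2 has the positive charge and S5, bonded to it, has the negative charge. In the other molecule, C1 bears the bromine and C6 bears a hydrogen. Which bonds must form? C3-C1 forms, and S5-C6 forms. The product holds a five-membered ring, with the bromine on the ring carbon beside the one that bears the benzene ring.

The step drawn here, read from left to right, is a 1,3-dipolar cycloaddition of a nitrile sulfide to an alkyne.

What would you expect from the structures alone? The forecaster reasoned that the nitrile sulfide was a high-energy, reactive dipole with a small frontier gap. It thought that bending a linear triple bond would make the alkyne a poorer partner. It expected the bromine to lower the alkyne's unoccupied orbital. The forecaster judged that the ring substituent should neither raise nor lower the barrier much.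

How high is the climb, then? Unless something else is named, an energy here is an electronic energy at ωB97M-V/def2-TZVP on geometries from B3LYP-D3(BJ)/def2-SVP in the gas phase, and a barrier is counted from the separated molecules. The calculation gives a barrier of 10.8 kcal/mol in electronic energy above the separated molecules at ωB97M-V/def2-TZVP//B3LYP-D3(BJ)/def2-SVP in the gas phase. The blind forecast of 12.0 kcal/mol for the barrier in electronic energy above the separated molecules at ωB97M-V/def2-TZVP//B3LYP-D3(BJ)/def2-SVP in the gas phase lies 1.2 kcal/mol over the calculated value and counts as a hit.

Now walk through the kinds of energy. Next comes a barrier of 11.1 kcal/mol in electronic energy with zero-point energy above the separated molecules at ωB97M-V/def2-TZVP//B3LYP-D3(BJ)/def2-SVP in the gas phase. One rung on, you find a barrier of 10.9 kcal/mol in enthalpy above the separated molecules at ωB97M-V/def2-TZVP//B3LYP-D3(BJ)/def2-SVP in the gas phase. The free energy of activation is the difference in free energy between the transition state and the reactants, the quantity that enters the rate constant. The harmonic treatment yields a barrier of 22.3 kcal/mol in free energy (harmonic, 1 atm) above the separated molecules at ωB97M-V/def2-TZVP//B3LYP-D3(BJ)/def2-SVP in the gas phase. A change in the treatment of the low modes brings you to a barrier of 23.2 kcal/mol in free energy (low modes after Grimme, 1 atm) above the separated molecules at ωB97M-V/def2-TZVP//B3LYP-D3(BJ)/def2-SVP in the gas phase. And the standard state? That change alone gives a barrier of 20.4 kcal/mol in free energy (harmonic, 1 M) above the separated molecules at ωB97M-V/def2-TZVP//B3LYP-D3(BJ)/def2-SVP in the gas phase. With both changes in place you have a barrier of 21.3 kcal/mol in free energy (low modes after Grimme, 1 M) above the separated molecules at ωB97M-V/def2-TZVP//B3LYP-D3(BJ)/def2-SVP in the gas phase.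

From where are you counting? The calculation finds a barrier of 18.2 kcal/mol in electronic energy above the complex of the two partners at ωB97M-V/def2-TZVP//B3LYP-D3(BJ)/def2-SVP in the gas phase. On the same zero stands a barrier of 18.3 kcal/mol in free energy (low modes after Grimme, 1 atm) above the complex of the two partners at ωB97M-V/def2-TZVP//B3LYP-D3(BJ)/def2-SVP in the gas phase. Counted from the complex of the two partners the barrier in electronic energy at B3LYP-D3(BJ)/def2-SVP in the gas phase is 8.9 kcal/mol higher than counted from the separated molecules. One caution: in a basis of this size each partner borrows the other's basis functions once the two are close, which lowers the complex and the transition state by a few kcal/mol against the separated molecules (basis-set superposition).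

Where does the step lead? The forecaster reasoned that two pi bonds would be traded for two new sigma bonds. It expected the new ring to bring stabilization. It concluded that the step should run downhill.

The path ends on a reaction energy in electronic energy between the minima at the two ends of the path at ωB97M-V/def2-TZVP//B3LYP-D3(BJ)/def2-SVP in the gas phase that comes to -83.5 kcal/mol. The geometry level gives a reaction energy in electronic energy between the minima at the two ends of the path at B3LYP-D3(BJ)/def2-SVP in the gas phase that comes to -74.6 kcal/mol. The calculation also reports a reaction energy in electronic energy between the separate, relaxed molecules of the two sides at ωB97M-V/def2-TZVP//B3LYP-D3(BJ)/def2-SVP in the gas phase that comes to -90.9 kcal/mol. The blind forecast of -68.0 kcal/mol for the reaction energy in electronic energy between the separate, relaxed molecules of the two sides at ωB97M-V/def2-TZVP//B3LYP-D3(BJ)/def2-SVP in the gas phase lies 22.9 kcal/mol over the calculated value.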